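In the reactant `CC[CH2:5][C:2](=O)[CH:4]=[N+:6]=[N-:1]` the carbonyl carbon C2 carries three neighbours: its oxygen, the methylene carbon C5 at the end of a propyl chain, and the carbon C4. C4 bears one hydrogen and the diazo unit, in which N6 is drawn with a positive formal charge and the terminal N1 with a negative one. The products are `CC[CH2:5][CH:4]=[C:2]=O` and `[N:6]#[N:1]`. Reading one side against the other shows what has to happen. The bond C4-N6 breaks, and the two nitrogen atoms leave as a molecule of their own. The bond C5-C2 breaks and the bond C5-C4 forms, so the propyl group moves from the carbonyl carbon to its neighbour. N6-N1 rises from a double to a triple bond, and C2-C4, drawn single in the reactant, rises to a double bond in the product, where C2 holds two double bonds, one to oxygen and one to C4. All of this is written as one reaction step, with one saddle point between the minima of the two sides. These structures were optimised at B3LYP-D3(BJ)/def2-SVP in the gas phase, and every other level named below is a single point on those same structures. Two questions are open. How high is the climb to the saddle point at the level of the geometry? What does each further level give for the same climb? A convention for the energies comes in here: unless something else is named, an energy here is an electronic energy at B3LYP-D3(BJ)/def2-SVP in the gas phase, and a barrier is counted from the reactant at its lowest located minimum. For the migration with release of nitrogen, the calculation finds a barrier of 44.1 kcal/mol in electronic energy above the reactant at its lowest located minimum at B3LYP-D3(BJ)/def2-SVP in the gas phase. The single points on the same set of structures yield a barrier of 40.9 kcal/mol in electronic energy above the reactant at its lowest located minimum at M06-2X/6-31G(d)//B3LYP-D3(BJ)/def2-SVP in the gas phase. The remaining level returns a barrier of 43.0 kcal/mol in electronic energy above the reactant at its lowest located minimum at PBE0-D3(BJ)/def2-TZVP//B3LYP-D3(BJ)/def2-SVP in the gas phase.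

The energy of the whole step is the next quantity. At the level of the geometry the step has a -21.7 kcal/mol reaction energy in electronic energy between the separate, relaxed molecules of the two sides at B3LYP-D3(BJ)/def2-SVP in the gas phase. The two sets of single points give a -27.6 kcal/mol reaction energy in electronic energy between the separate, relaxed molecules of the two sides at M06-2X/6-31G(d)//B3LYP-D3(BJ)/def2-SVP in the gas phase and a -23.2 kcal/mol reaction energy in electronic energy between the separate, relaxed molecules of the two sides at PBE0-D3(BJ)/def2-TZVP//B3LYP-D3(BJ)/def2-SVP in the gas phase.

There remain the shifts of the barrier against the level of the geometry, in the same order. Going from B3LYP-D3(BJ)/def2-SVP to M06-2X/6-31G(d)//B3LYP-D3(BJ)/def2-SVP, in electronic energy in the gas phase, lowers the barrier, counted from the reactant at its lowest located minimum, by 3.2 kcal/mol. Going from B3LYP-D3(BJ)/def2-SVP to PBE0-D3(BJ)/def2-TZVP//B3LYP-D3(BJ)/def2-SVP, in electronic energy in the gas phase, lowers the barrier, counted from the reactant at its lowest located minimum, by 1.1 kcal/mol. Outside that comparison, ωB97M-V/def2-TZVP, which benchmarks usually find more accurate, gives this step a barrier of 33.8 kcal/mol and a reaction energy of -32.6 kcal/mol on the same geometries.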